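A: The bonds to make and break can be read from `CO[B:7](OC)[C@@H:1]1[CH:3]=[CH:6][CH:9]=[C:2]1OC>>CO[B:7](OC)[C@:2]1(OC)[CH:1]=[CH:3][CH:6]=[CH:9]1`: B7-C2 forms and B7-C1 breaks.

B: Where do those two carbons sit?

A: Both belong to the five-membered ring, and they are bonded to each other. On the left, C1 carries a hydrogen and the boron with its two methoxy groups, and C2 carries a methoxy group of its own. On the right, C2 carries the boron and the methoxy group side by side, and C1 keeps its hydrogen.

B: And the double bonds of the ring?

A: They have to shift as well. As drawn, C1-C3 rises to a double bond and C9-C6 rises to a double bond. C2-C9 drops to a single bond and C6-C3 drops to a single bond.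

B: What do we call the step?

A: As drawn, from left to right, this step is a [1,5]-sigmatropic shift of a boryl group around a cyclopentadiene ring.

B: At which level were the structures found?

A: The saddle point and the minima on both sides were optimised at B3LYP-D3(BJ)/def2-SVP. Every other level here is a single point on those geometries.

B: That leaves the open questions. How high is the barrier at each level, what is the reaction energy, and how large is each shift against the geometry's own level?

A: Start at home. Unless the sentence names something else, read every energy as electronic energy at B3LYP-D3(BJ)/def2-SVP in the gas phase and every barrier as measured from the reactant at its lowest located minimum. The calculation gives a barrier that comes to 25.1 kcal/mol in electronic energy above the reactant at its lowest located minimum at B3LYP-D3(BJ)/def2-SVP in the gas phase. For the whole step it finds a 13.6 kcal/mol reaction energy in electronic energy between the reactant and the product, each at its lowest located minimum at B3LYP-D3(BJ)/def2-SVP in the gas phase.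

B: What does B3LYP/def2-SVP give on these structures?

A: Here the saddle point stands at a barrier that comes to 25.6 kcal/mol in electronic energy above the reactant at its lowest located minimum at B3LYP/def2-SVP//B3LYP-D3(BJ)/def2-SVP in the gas phase. The two ends of the step are separated by a 14.0 kcal/mol reaction energy in electronic energy between the reactant and the product, each at its lowest located minimum at B3LYP/def2-SVP//B3LYP-D3(BJ)/def2-SVP in the gas phase.

B: And the shift?

A: With B3LYP-D3(BJ)/def2-SVP as the reference, B3LYP/def2-SVP//B3LYP-D3(BJ)/def2-SVP moves the barrier, counted from the reactant at its lowest located minimum, by no more than 0.5 kcal/mol, in electronic energy in the gas phase: the two values count as about the same.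

B: What are the values at PBE0-D3(BJ)/def2-SVP?

A: The saddle point now comes out with a barrier that comes to 22.7 kcal/mol in electronic energy above the reactant at its lowest located minimum at PBE0-D3(BJ)/def2-SVP//B3LYP-D3(BJ)/def2-SVP in the gas phase. The two ends of the step show a 14.7 kcal/mol reaction energy in electronic energy between the reactant and the product, each at its lowest located minimum at PBE0-D3(BJ)/def2-SVP//B3LYP-D3(BJ)/def2-SVP in the gas phase.

B: How far is that from the reference?

A: With B3LYP-D3(BJ)/def2-SVP as the reference, PBE0-D3(BJ)/def2-SVP//B3LYP-D3(BJ)/def2-SVP gives a barrier, counted from the reactant at its lowest located minimum, that is 2.4 kcal/mol lower, in electronic energy in the gas phase.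

B: And what does ωB97X-D/6-311+G(d,p) give for the same saddle point?

A: This single point yields a barrier that comes to 26.6 kcal/mol in electronic energy above the reactant at its lowest located minimum at ωB97X-D/6-311+G(d,p)//B3LYP-D3(BJ)/def2-SVP in the gas phase. For the ends of the step it yields a 13.9 kcal/mol reaction energy in electronic energy between the reactant and the product, each at its lowest located minimum at ωB97X-D/6-311+G(d,p)//B3LYP-D3(BJ)/def2-SVP in the gas phase.

B: And its shift?

A: With B3LYP-D3(BJ)/def2-SVP as the reference, ωB97X-D/6-311+G(d,p)//B3LYP-D3(BJ)/def2-SVP gives a barrier, counted from the reactant at its lowest located minimum, that is 1.5 kcal/mol higher, in electronic energy in the gas phase.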